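The forecaster saw the two structures, the bonds that change, the level and the medium, and it saw no number of the calculation. Neither an energy nor a distance along the path was open to it. The reaction as drawn is `COC(=O)[N:5]=[N+:2]=[N-:9].FC(F)[C:4]#[CH:1]>>COC(=O)[n:5]1[n:2][n:9][cH:1][c:4]1C(F)F`. The step drawn here, read from left to right, is a 1,3-dipolar cycloaddition of an azide to an alkyne. Partner A is `COC(=O)[N:5]=[N+:2]=[N-:9]`, which bears N2, N5 and N9, and partner B is `[CH:1]#[C:4]C(F)F`, which bears C1 and C4.

In partner A the three nitrogens form a chain: N5 stands at one end and bears the ester group, N2 stands in the middle with a formal positive charge, and N9 stands at the free end with a formal negative charge. In partner B a carbon-carbon triple bond joins C4, which bears the difluoromethyl group, to C1, which bears a hydrogen. Two bonds must form, N5-C4 and N9-C1. The drawn product is a five-membered ring of three nitrogens and two carbons, with the ester group on one ring nitrogen and the difluoromethyl group on the neighbouring ring carbon.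

From these structures the forecaster reasoned toward a barrier, a pair of lengths and a look for the transition state. It reasoned that the ester group on N5 would withdraw electron density from the azide, and it argued that this should make the dipole easier to bend and lower the barrier. The forecaster expected the difluoromethyl group on C4 to drain the alkyne as well, so that both partners would be electron-poor. It judged that this mismatch would partly offset the gain from the azide. The forecaster expected an entropic penalty from uniting two molecules into one ordered ring, and it thought that this penalty would add to the electronic barrier. The forecaster argued that N5-C4 would join the two more substituted centres and should be the longer bond at the transition state. It expected N9-C1 to be the shorter bond since it would join the terminal nitrogen to the bare terminal carbon. The forecaster pictured forming bonds that would still be long between reactants already well bent, and it concluded that the transition state should be central.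

In the calculation, the path runs in one stage. The level is ωB97M-V/def2-TZVP//B3LYP-D3(BJ)/def2-SVP in the gas phase and the energies are given in free energy (harmonic, 1 M), unless something else is named; a barrier is counted from the separated molecules. The climb to the transition state comes out as a 29.7 kcal/mol barrier in free energy (harmonic, 1 M) above the separated molecules at ωB97M-V/def2-TZVP//B3LYP-D3(BJ)/def2-SVP in the gas phase. The blind forecast of 27.0 kcal/mol for the barrier in free energy (harmonic, 1 M) above the separated molecules at ωB97M-V/def2-TZVP//B3LYP-D3(BJ)/def2-SVP in the gas phase lies 2.7 kcal/mol under the calculated value. Across the whole step the calculation gives a -52.2 kcal/mol reaction energy in free energy (harmonic, 1 M) between the separate, relaxed molecules of the two sides at ωB97M-V/def2-TZVP//B3LYP-D3(BJ)/def2-SVP in the gas phase.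

The frontier orbitals of the separate partners are the next matter. Partner A has the HOMO of partner A at -8.2 eV at B3LYP-D3(BJ)/def2-SVP and the LUMO of partner A at -1.5 eV at B3LYP-D3(BJ)/def2-SVP. Partner B has the HOMO of partner B at -8.5 eV at B3LYP-D3(BJ)/def2-SVP and the LUMO of partner B at -0.1 eV at B3LYP-D3(BJ)/def2-SVP. The gap from the HOMO of partner A to the LUMO of partner B at B3LYP-D3(BJ)/def2-SVP, 8.1 eV, is larger than the gap from the HOMO of partner B to the LUMO of partner A at B3LYP-D3(BJ)/def2-SVP, 7.0 eV.

The geometry of the saddle point comes next. The optimised structure has N5-C4 measuring 2.19 Å at the transition state. The forecast of 2.30 Å for N5-C4 is 0.11 Å longer than the calculated value and counts as a hit. The remaining forming bond appears as N9-C1 measuring 2.15 Å. The forecast of 2.18 Å for N9-C1 is 0.03 Å longer than the calculated value and counts as a hit. The closed ring has N5-C4 measuring 1.37 Å at the product end of the path and N9-C1 measuring 1.37 Å.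

How far have the bonds come at the saddle point? By bond order is meant the Wiberg bond order in the IAO basis, by charge the IAO charge, at B3LYP-D3(BJ)/def2-SVP. The transition state shows N5-C4 with a bond order of 0.25 at the transition state and N9-C1 with a bond order of 0.32. Among the bonds of the two partners, the calculation has N2-N9 with a bond order of 2.17 and C4-C1 with a bond order of 2.54. N5-C4 has made 21% of its change in bond order, and N9-C1 has made 24% of its change in bond order. On average the two forming bonds stand at 23% of their change in bond order, with a synchronicity of 0.93 at the transition state. The blind forecast that the transition state would be central does not hold: this is an early transition state.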